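Start with what is drawn. The diene `[CH2:9]=[C:5](/[CH:4]=[CH:6]/OC(C)=O)OC` runs from the methylene end C9 through C5 and C4 to C6. A methoxy group sits on the inner carbon C5, and an acetoxy group is attached through its oxygen to the terminal carbon C6. The partner `[CH2:1]=[CH2:8]` carries only hydrogens on C1 and C8. In the step, C9-C1 forms and C6-C8 forms. C5-C4 rises to a double bond, while C9-C5, C4-C6 and C1-C8 drop to single bonds. The product `COC1=C[C@@H](OC(C)=O)CCC1` is a cyclohexene that keeps the methoxy group on the ring double bond and has the acetoxy group on the neighbouring saturated carbon.

From the structures alone, the forecaster reasoned that the two oxygen groups make the diene rich in electrons. It reasoned that the plain alkene partner has no acceptor group and could not make use of this. The barrier was therefore expected to lie close to that of the unsubstituted parent pair. The forecaster thought that the oxygen groups would take a little off it, and that reaching the reactive shape and the size of the ester group would put a little back. For the reaction energy, the forecaster reasoned that trading two pi bonds for two sigma bonds in a six-membered ring should release a lot of energy. It expected the loss of conjugation in the diene to cost something, so that the value would be somewhat less negative than for the parent case.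

Now the numbers need a convention: unless something else is named, an energy here is an electronic energy at ωB97M-V/def2-TZVP on geometries from B3LYP-D3(BJ)/def2-SVP in the gas phase, and a barrier is counted from the separated molecules. For the height of the saddle point, the blind forecast of 23.0 kcal/mol for the barrier in electronic energy above the separated molecules at ωB97M-V/def2-TZVP//B3LYP-D3(BJ)/def2-SVP in the gas phase was 0.6 kcal/mol too low, which counts as a hit. Across the whole step, the blind forecast of -38.0 kcal/mol for the reaction energy in electronic energy between the separate, relaxed molecules of the two sides at ωB97M-V/def2-TZVP//B3LYP-D3(BJ)/def2-SVP in the gas phase was 12.5 kcal/mol too high.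

That barrier is one of several ways to quote the same saddle point. Zero-point energy is the vibrational energy that a molecule keeps even in its lowest state. With it included, the calculation gives a barrier in electronic energy with zero-point energy above the separated molecules at ωB97M-V/def2-TZVP//B3LYP-D3(BJ)/def2-SVP in the gas phase that comes to 25.6 kcal/mol. Next comes a barrier in enthalpy above the separated molecules at ωB97M-V/def2-TZVP//B3LYP-D3(BJ)/def2-SVP in the gas phase that comes to 24.4 kcal/mol. The free-energy figure is a barrier in free energy (harmonic, 1 atm) above the separated molecules at ωB97M-V/def2-TZVP//B3LYP-D3(BJ)/def2-SVP in the gas phase that comes to 37.5 kcal/mol. With the other treatment of the soft vibrations one finds a barrier in free energy (low modes after Grimme, 1 atm) above the separated molecules at ωB97M-V/def2-TZVP//B3LYP-D3(BJ)/def2-SVP in the gas phase that comes to 37.4 kcal/mol. Changing the standard state leads to a barrier in free energy (low modes after Grimme, 1 M) above the separated molecules at ωB97M-V/def2-TZVP//B3LYP-D3(BJ)/def2-SVP in the gas phase that comes to 35.5 kcal/mol.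

Then the method. On the geometries optimised at B3LYP-D3(BJ)/def2-SVP, the saddle point's and those of the minima on both sides, the barrier in electronic energy above the separated molecules in the gas phase comes to 17.0 kcal/mol at B3LYP-D3(BJ)/def2-SVP, 24.2 kcal/mol at B3LYP/6-31G(d), 16.1 kcal/mol at B3LYP-D3(BJ)/6-31G(d), 21.0 kcal/mol at ωB97X-D/def2-SVP and 23.6 kcal/mol at ωB97M-V/def2-TZVP. Against the level of the geometry, going from B3LYP-D3(BJ)/def2-SVP to B3LYP/6-31G(d)//B3LYP-D3(BJ)/def2-SVP, in electronic energy in the gas phase, raises the barrier, counted from the separated molecules, by 7.2 kcal/mol. Likewise, going from B3LYP-D3(BJ)/def2-SVP to ωB97X-D/def2-SVP//B3LYP-D3(BJ)/def2-SVP, in electronic energy in the gas phase, raises the barrier, counted from the separated molecules, by 4.0 kcal/mol.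

Solvent models come at the end. Going from the gas phase to the SMD (solvation model based on density) continuum model of toluene at B3LYP-D3(BJ)/def2-SVP, in electronic energy, moves the barrier, counted from the separated molecules, by 0.5 kcal/mol, which counts as about the same. Going from the gas phase to the SMD (solvation model based on density) continuum model of acetonitrile at B3LYP-D3(BJ)/def2-SVP, in electronic energy, moves the barrier, counted from the separated molecules, by 0.6 kcal/mol, which counts as about the same.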